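Every bond stays in place across this step, every atom keeps its partners, and the start and the end share the same drawing: `F[C:4]([C:5](=[O:1])[NH:7][c:2]1c(cc2ncnc(c2c1)Nc1ccc(c(C)c1)Oc1ncn2c(c1)nnc2)OCC)=[CH2:3]`. Look first at N7, which carries H7, the ring carbon C2 and the carbonyl carbon C5. C5 holds O1 and the fluorinated vinyl carbon C4, and the aryl ring on N7 belongs to a fused ring system with an ethoxy group on the carbon beside C2. From that system a bridging amine leads on to a methyl-bearing aryl ether. What moves? Read it off C5-N7, the link between the carbonyl carbon and the nitrogen. The step is a rotation about the bond from carbon to nitrogen in an N-aryl amide. The side of O1 is held by C2 in the first minimum and by H7 in the second minimum. The origin of the energies and structures is OrbMol v2 (a neural network potential).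

The forecast saw a note on the starting form, the drawing and the kind of step, and no number. The forecaster took the first minimum for the usual trans-type secondary amide, with the aryl ring lying almost in the amide plane, a ring hydrogen touching O1, and H7 reaching both the fluorine on C4 and the ethoxy oxygen, weak hydrogen bonds that doubly stabilised it. In the second minimum it pictured the aryl group pushed against the fluorovinyl group, the ring forced out of the amide plane with its conjugation lost, both contacts gone and the dipoles aligned less well. It therefore charged that form what a plain anilide pays, plus a further sum for the lost contacts. For the barrier it reasoned that rotation broke the donation of the nitrogen lone pair into the carbonyl, and that the aryl group, competing for that lone pair, brought the barrier below that of an alkyl amide. The electron-poor fluorinated acyl group strengthened the demand on the lone pair, the stabilised first minimum added a little, and the gas phase offered no polar stabilisation of the ground state. At the saddle point it had the nitrogen pyramidalising and C5-N7 losing its double-bond character and stretching.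

How much does the turn cost you? Gas-phase electronic energy is meant, counted from the first minimum. You face a climb of 18.1 kcal/mol to the saddle point. A single starting conformer lies behind the barrier. The guess of 18.0 kcal/mol for the barrier proved 0.1 kcal/mol too low. Behind it lies a return barrier of 10.4 kcal/mol. The end lies 7.7 kcal/mol above the start. For the end minus the start the forecast was 6.0 kcal/mol, 1.7 kcal/mol too low. OrbMol v2 mimics ωB97M-V in def2-TZVPD.

What does the bond itself do? C5-N7 passes from 1.36 Å in the first minimum to 1.44 Å at the saddle point and to 1.37 Å in the second minimum. The forecast of 1.43 Å for the axis at the saddle point ended up 0.01 Å too short. C5-O1 passes from 1.22 Å through 1.20 Å in the transition structure to 1.21 Å. And the nitrogen? At the saddle point the angle sum at N7 comes to about 340°; it is 360° in the first minimum and 358° in the second minimum. At the saddle point both groups on N7 lean toward O1, one on each face of the carbonyl plane. At the transition state the torsion angle O1-C5-N7-H7 comes to 68°; it is about 180° in the first minimum and about 10° in the second minimum. The dihedral angle O1-C5-N7-C2 is about 5° in the first minimum, -61° at the saddle point and about -155° in the second minimum. And the vinyl carbon C4? A turn about C4-C5 comes with the motion. At the saddle point the twist about C4-C5 (zero when flat) comes to about 0°; it is about 5° in the first minimum and about 35° in the second minimum. Is this the only route around the bond? Just one of the two ways over the top was computed.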